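`C/[N:5]=[CH:7]/O.C[CH2:2][CH2:3][NH2:1]`

The bonds to be made are C2-C7 and H1-N5, and the bonds to be broken are C3-C2 and N1-H1, in the reaction `C/[N:5]=[CH:7]/O.C[CH2:2][CH2:3][NH2:1]>>[NH:1]=[CH2:3].C[NH:5][CH:7](O)[CH2:2]C`. In the propyl chain of the amine, C3 carries N1 and C2 is the neighbouring methylene carbon. In the partner, C7 carries the hydroxyl group and is double-bonded to N5, which bears a methyl group. The ethyl fragment, C2 with its methyl group, moves from C3 to C7, and H1 moves from N1 to N5. C3-N1 rises to a double bond and C7-N5 drops to a single bond. In the calculation, the saddle point of this step has the reacting atoms in a ring of six atoms: N1, H1, N5, C7, C2 and C3.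

The saddle point and the minima on both sides were optimised at B3LYP-D3(BJ)/def2-SVP, and each further level in this discussion is a single point on those geometries. How high above the separated molecules does this saddle point lie at each level? And how far does that number differ from one level to the next? What follows is electronic energy at B3LYP-D3(BJ)/def2-SVP in the gas phase wherever nothing else is named, with each barrier counted from the separated molecules. The optimisation itself yields a 71.5 kcal/mol barrier in electronic energy above the separated molecules at B3LYP-D3(BJ)/def2-SVP in the gas phase. The first single point brings an 80.5 kcal/mol barrier in electronic energy above the separated molecules at M06-2X/def2-TZVP//B3LYP-D3(BJ)/def2-SVP in the gas phase. The second single point brings an 82.4 kcal/mol barrier in electronic energy above the separated molecules at ωB97M-V/def2-TZVP//B3LYP-D3(BJ)/def2-SVP in the gas phase.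

The reaction energy is a separate question, one that concerns the minima and leaves the saddle point aside. The optimised structures yield a reaction energy in electronic energy between the separate, relaxed molecules of the two sides at B3LYP-D3(BJ)/def2-SVP in the gas phase that comes to 14.1 kcal/mol. The first single point supplies a reaction energy in electronic energy between the separate, relaxed molecules of the two sides at M06-2X/def2-TZVP//B3LYP-D3(BJ)/def2-SVP in the gas phase that comes to 13.1 kcal/mol. The second single point supplies a reaction energy in electronic energy between the separate, relaxed molecules of the two sides at ωB97M-V/def2-TZVP//B3LYP-D3(BJ)/def2-SVP in the gas phase that comes to 12.7 kcal/mol.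

How large is the distance between each single-point barrier and the barrier of the optimisation? Taking the single points in the same order, in electronic energy in the gas phase, the change from B3LYP-D3(BJ)/def2-SVP to M06-2X/def2-TZVP//B3LYP-D3(BJ)/def2-SVP raises the barrier, counted from the separated molecules, by 9.0 kcal/mol. For the second one, in electronic energy in the gas phase, the change from B3LYP-D3(BJ)/def2-SVP to ωB97M-V/def2-TZVP//B3LYP-D3(BJ)/def2-SVP raises the barrier, counted from the separated molecules, by 10.9 kcal/mol.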